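Let us put the step on the board: `C[C:4](C)=[S+:5][O-:8].C[C:6]#[C:9]c1cccnc1>>C[C:4]1(C)[S:5][O:8][C:9](c2cccnc2)=[C:6]1C`. What sits where? C4 carries two methyl groups and is double-bonded to S5, which has a formal positive charge and is joined to O8, with its formal negative charge. On the other partner, C6 carries a methyl group, C9 carries the pyridine ring, and a triple bond joins C6 to C9. As drawn, from left to right, this step is a 1,3-dipolar cycloaddition of a sulfine (a thiocarbonyl oxide) to an alkyne. We draw two new bonds, C4-C6 and O8-C9. C4-S5 drops to a single bond, and C6-C9 drops to a double bond. The product holds a five-membered ring with S5 and O8 as neighbours, and the pyridine ring stays on C9.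

How hard should this be, reading only the drawing? From the structures one would expect the methyl groups on C4 and C6 to cost energy at the transition state, since C4 must become a quaternary carbon. The forecaster reasoned that the alkyne offers a mediocre electronic match for a weakly polarized sulfine. The pyridine ring should help slightly by stabilizing the partial charge developing at C9. For the overall change, the forecaster expected the ring closure to release energy. The weak sulfur-oxygen single bond of the product should trim that gain, and the methyl groups on C4 should trim it as well.

Now we turn to the calculation, and we fix our convention first: the level is ωB97M-V/def2-TZVP//B3LYP-D3(BJ)/def2-SVP in the gas phase and the energies are given in electronic energy, unless something else is named; a barrier is counted from the complex of the two partners. We start from the bare saddle point and write down a barrier of 32.2 kcal/mol in electronic energy above the complex of the two partners at ωB97M-V/def2-TZVP//B3LYP-D3(BJ)/def2-SVP in the gas phase. The blind forecast of 25.0 kcal/mol for the barrier in electronic energy above the complex of the two partners at ωB97M-V/def2-TZVP//B3LYP-D3(BJ)/def2-SVP in the gas phase came out 7.2 kcal/mol too low.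

That is one barrier of several, so let us walk along the kinds of energy. With the zero-point term in, we have a barrier of 32.5 kcal/mol in electronic energy with zero-point energy above the complex of the two partners at ωB97M-V/def2-TZVP//B3LYP-D3(BJ)/def2-SVP in the gas phase. Enthalpy comes next, with a barrier of 31.3 kcal/mol in enthalpy above the complex of the two partners at ωB97M-V/def2-TZVP//B3LYP-D3(BJ)/def2-SVP in the gas phase. The next line on our board is a barrier of 35.4 kcal/mol in free energy (harmonic, 1 atm) above the complex of the two partners at ωB97M-V/def2-TZVP//B3LYP-D3(BJ)/def2-SVP in the gas phase. Handling the low modes after Grimme gives a barrier of 34.2 kcal/mol in free energy (low modes after Grimme, 1 atm) above the complex of the two partners at ωB97M-V/def2-TZVP//B3LYP-D3(BJ)/def2-SVP in the gas phase.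

The standard state of a free energy for dissolved species is the reference concentration at which each species is counted. On the molar standard state we write a barrier of 35.4 kcal/mol in free energy (harmonic, 1 M) above the complex of the two partners at ωB97M-V/def2-TZVP//B3LYP-D3(BJ)/def2-SVP in the gas phase. Beside it goes a barrier of 34.2 kcal/mol in free energy (low modes after Grimme, 1 M) above the complex of the two partners at ωB97M-V/def2-TZVP//B3LYP-D3(BJ)/def2-SVP in the gas phase.

Where does the step lead? We first note a reaction energy in electronic energy between the minima at the two ends of the path at B3LYP-D3(BJ)/def2-SVP in the gas phase that comes to -44.6 kcal/mol. We end on a reaction energy in electronic energy between the minima at the two ends of the path at ωB97M-V/def2-TZVP//B3LYP-D3(BJ)/def2-SVP in the gas phase that comes to -38.4 kcal/mol. The blind forecast of -28.0 kcal/mol for the reaction energy in electronic energy between the minima at the two ends of the path at ωB97M-V/def2-TZVP//B3LYP-D3(BJ)/def2-SVP in the gas phase came out 10.4 kcal/mol too high.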